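`c1ccc(C/[C:9](=[O+:2]/[O-:3])[CH2:1]c2ccccn2)nc1>>c1ccc(C/[C:9]([O:2][OH:3])=[CH:1]/c2ccccn2)nc1`

`CC(=O)OCC/[C:9]([CH2:1]COC(C)=O)=[O+:2]/[O-:3]>>CC(=O)OCC/[C:9](=[CH:1]/COC(C)=O)[O:2][OH:3]`

Read from left to right, both reactions drawn here are of one class: each is a 1,4-shift of a hydrogen from the syn alkyl group of a carbonyl oxide to its end oxygen.

The change between the two structures is the group on C1 and on the other carbon bonded to C9: the 2-pyridyl member carries a 2-pyridyl ring in both places, the acetoxymethyl member an acetoxymethyl group. Each reactant is a carbonyl oxide built on C9, which is double-bonded to O2; O2 bears a positive formal charge and is singly bonded to the terminal O3, which bears a negative one. C9 has two further substituents, both methylene carbons. One of them is C1, which holds H1; the other carries the same group as C1, so each reactant has two identical arms on C9. The bond changes are the same in both reactions. H1-O3 forms and H1-C1 breaks. C1-C9 rises to a double bond and C9-O2 drops to a single bond. The changed group sits directly on C1, an atom that loses a bond. In the 2-pyridyl member, C1 is joined to a six-membered ring at the carbon next to the ring nitrogen. In the acetoxymethyl member, C1 is joined to a methylene carbon whose oxygen carries an acetyl group. The products carry no formal charges: C9 holds its other arm and a hydroperoxy group of O2, O3 and H1, and C1 holds the changed group and one hydrogen.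

Two barriers that lie 1.0 kcal/mol or less apart count as too close to call; the geometries come from the gas phase for both media; a barrier means, for both members, the height above the reactant at its lowest located minimum; all barriers here are electronic energies from one level, B3LYP-D3(BJ)/def2-SVP.

For the 2-pyridyl member the barrier in the gas phase is 19.0 kcal/mol, for the acetoxymethyl member it is 17.3 kcal/mol; between the two lies a gap of 1.7 kcal/mol, the acetoxymethyl member being the lower.

In a conductor-like polarizable continuum model of acetonitrile one finds a barrier of 21.7 kcal/mol for the 2-pyridyl member and of 19.5 kcal/mol for the acetoxymethyl member: the two lie 2.2 kcal/mol apart, and the acetoxymethyl member has the lower barrier.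

Set against the gas phase, the conductor-like model of acetonitrile moves the 2-pyridyl member's barrier by +2.7 kcal/mol and the acetoxymethyl member's by +2.2 kcal/mol; the gap, the acetoxymethyl member's barrier less the 2-pyridyl member's, goes from -1.7 kcal/mol to -2.2 kcal/mol: a move of 0.5 kcal/mol.

With 82 pairs of 38 reactions of this class counted, by size, the median move is 2.2 kcal/mol for a barrier and 0.9 kcal/mol for a gap, and eight gaps of ten move by 1.9 kcal/mol or less; counted over the 54 pairs whose gap is called in the gas phase: the same order in the conductor-like model of acetonitrile in 46, the other order in 1, too close to call in 7; this pair is one of those counted.

Should a further pair of this class come up, what the gap is in the gas phase serves as the estimate in the conductor-like model of acetonitrile, and eight of ten stay within 1.9 kcal/mol of that; a single barrier is another matter: its median move, 2.2 kcal/mol, is at least twice the gap's, 0.9 kcal/mol; the 1.9 kcal/mol comes from the spread of the gaps' moves and says nothing of the error of the continuum model.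

Worked on this pair: a move of 0.5 kcal/mol, within the allowance of 1.9 kcal/mol; the pair's order holds: the acetoxymethyl member has the lower barrier in the gas phase and in the conductor-like model of acetonitrile.

How often such an estimate holds was counted on some computed cases of the class; for further cases it may hold less often.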